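Notes to self on the nitrile oxide plus bromoquinone case. What the forecaster could see: the two drawn molecules, the bonds that change, the level, the medium and the question. What it could not see: any energy, any length, any bond order from the calculation.

The structures to begin with. The whole step is `C[C:6]#[N+:2][O-:7].O=C1C=CC(=O)[CH:4]=[C:3]1Br>>C[C:6]1=[N:2][O:7][C@:3]2(Br)C(=O)C=CC(=O)[C@H:4]12`. To fix the names, partner A is `C[C:6]#[N+:2][O-:7]`, which bears N2, C6 and O7, and partner B is `O=C1C=CC(=O)[C:3](Br)=[CH:4]1`, which bears C3 and C4. As drawn, partner A is a three-atom chain, C6, N2, O7, with a methyl group on C6, a formal plus on N2 and a formal minus on O7. Partner B is a six-membered ring with two carbonyl groups; C3 carries the bromine and C4 carries a hydrogen. C6-C4 forms and O7-C3 forms, so a new five-membered ring gets fused onto the six-membered one.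

Now the forecast, retold briefly. The forecaster reasoned that the double bond between two carbonyl groups should be strongly electron-poor and should make a very good reaction partner for the dipole. It expected this to pull the barrier down. It also expected a remaining cost for bending the dipole and for pyramidalizing the alkene, and it thought that the bromine at C3 would resist the approach and would take back part of the gain. On the lengths, the forecaster mistook the carbon end of the dipole for the better nucleophile, which in a nitrile oxide is the oxygen end, and so argued that the carbon-carbon contact would be the closer one. The oxygen end was expected to stay well away from the carbon that bears the bromine. The forecaster assumed that ring formation would release energy, so the saddle point should come early.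

On to the calculation, geometry first. The reacting atoms form a ring of five atoms at the saddle point, and the optimised structure has C6-C4 at 2.08 Å at the transition state. On that distance, the forecast of 2.20 Å for C6-C4 is 0.12 Å longer than the calculated value and counts as a hit. The other new contact is O7-C3 at 2.32 Å. The forecast of 2.65 Å for O7-C3 is 0.33 Å longer than the calculated value. For reference, the path ends with C6-C4 at 1.52 Å at the product end of the path and O7-C3 at 1.40 Å.

How far have the bonds come? A convention for my later self: by bond order is meant the Wiberg bond order in the IAO basis, by charge the IAO charge, at B3LYP-D3(BJ)/def2-SVP. By that measure, C6-C4 has covered 37% of the way to its product bond order at the transition state, and O7-C3 has covered 21% of the way to its product bond order. On average the two forming bonds stand at 29% of their change in bond order. Where the saddle point sits on the path: the blind forecast that the transition state would be early holds: the transition state is early.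

Energies next. The convention for them: energies are given in electronic energy at ωB97M-V/def2-TZVP//B3LYP-D3(BJ)/def2-SVP in the gas phase, unless something else is named, and a barrier is counted from the complex of the two partners. Splitting the climb into its parts, the 20.5 kcal/mol of electronic energy to distort partner A, the 5.8 kcal/mol of electronic energy to distort partner B and the electronic interaction energy of -22.8 kcal/mol between them add up to the barrier of 3.5 kcal/mol in electronic energy above the separated molecules at B3LYP-D3(BJ)/def2-SVP in the gas phase. Across the whole step the computed profile shows a -35.4 kcal/mol reaction energy in electronic energy between the minima at the two ends of the path at ωB97M-V/def2-TZVP//B3LYP-D3(BJ)/def2-SVP in the gas phase. The number that was asked for is a barrier in electronic energy above the complex of the two partners at ωB97M-V/def2-TZVP//B3LYP-D3(BJ)/def2-SVP in the gas phase that comes to 16.5 kcal/mol. For the height of the climb, the blind forecast of 10.5 kcal/mol for the barrier in electronic energy above the complex of the two partners at ωB97M-V/def2-TZVP//B3LYP-D3(BJ)/def2-SVP in the gas phase lies 6.0 kcal/mol under the calculated value.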